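`COC#C[C@@]1(C)O[C@@H]2OC(=O)N(C(=O)CCl)[C@@H]2C[C:2]1=[O:6].[RuH:4]<-1<-2<-3<-4<-56(<-[NH:3](CC[O]6)C)<-[cH]6[cH]5[cH]1[cH]2[cH]4[cH]36`

The organic partner is a ketone: C2-O6 is the carbonyl, and C2 sits in a six-membered ring that holds one ring oxygen. You asked how this carbonyl takes up hydrogen from a ruthenium complex, and where it is bound during the step. The carbon beside C2 carries a methyl and a methoxyethynyl group, and a five-membered carbamate ring is fused to the ketone ring, with a chloroacetyl group on its nitrogen. The drawing gives this molecule no bond to the metal; it stands as a separate molecule beside the complex. Here is the step: `COC#C[C@@]1(C)O[C@@H]2OC(=O)N(C(=O)CCl)[C@@H]2C[C:2]1=[O:6].[RuH:4]<-1<-2<-3<-4<-56(<-[NH:3](CC[O]6)C)<-[cH]6[cH]5[cH]1[cH]2[cH]4[cH]36>>COC#C[C@@]1(C)O[C@@H]2OC(=O)N(C(=O)CCl)[C@@H]2C[C@@H:2]1[OH:6].[Ru:4]<-1<-2<-3<-4<-56([N:3](C)CC[O]6)<-[cH]6[cH]5[cH]1[cH]4[cH]2[cH]36`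

In kind, the step is a transfer of two hydrogens, one from ruthenium and one from nitrogen, to a carbonyl group. At the start Ru4 bears benzene and an amino alkoxide. The nitrogen N3 carries H3 and a methyl, and a two-carbon bridge leads to an oxygen on the metal, which closes a five-membered ring with Ru4. H4 sits on Ru4. In the drawing C2-H4 and O6-H3 form, and Ru4-H4 and N3-H3 break. Behind both energies and geometries stands the neural network potential OrbMol v2.

The drawing leaves some questions open. Do the two partners stay together at both ends? At the start and at the end the two molecules make up one complex. Does the path pause at a charged stage? The path runs through to the alcohol, and it is less sure that no ion pair, with the hydride alone moved, lies on the way behind a saddle point of its own.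

Before the step, the partner is still the ketone, and both moving hydrogens sit on the complex. Bond lengths at the start and the end are left out, as too few were checked.

How far has each hydrogen travelled at the top of the path? Ru4-H4 measures 1.82 Å at the transition state, and C2-H4 is 1.34 Å at the transition state. N3-H3 is 1.06 Å in the transition state, and O6-H3 is 1.61 Å at the transition state. The angle Ru4-H4-C2 measures 149° at the transition state, and the angle N3-H3-O6 is 162° in the transition structure. O6-C2 stands at 1.28 Å at the saddle, and Ru4-N3 stands at 2.13 Å in the transition state.

After the step, the partner is an alcohol at C2, and the metal keeps benzene and its chelate, now without H4 and H3.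

And what does the step cost? OrbMol v2 was fitted to ωB97M-V/def2-TZVPD, and a small network taught at this level on like steps corrected the electronic energies. Zero-point energy is not part of the electronic energies, while a hydrogen moves in this step. Barriers are counted from the first minimum, in gas-phase electronic energy. The step takes a climb of 9.5 kcal/mol to the saddle point. Just one starting arrangement and conformer of the partners was followed. The second minimum sits 3.6 kcal/mol below the first. The alcohol complex faces 13.1 kcal/mol for the reverse step. The earlier and later steps of the cycle were not computed.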